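A first thought on seeing the structures goes to which end of each molecule joins which in the step `C[CH:2]=[N+:1]=[N-:9].CS(=O)(=O)[C:8](C)=[CH2:5]>>CS(=O)(=O)[C@@:8]1(C)[C@H:2](C)[N:1]=[N:9][CH2:5]1`. The step drawn here, read from left to right, is a 1,3-dipolar cycloaddition of a diazo compound to an alkene. Partner A is `C[CH:2]=[N+:1]=[N-:9]`, which bears N1, C2 and N9, and partner B is `[CH2:5]=[C:8](C)S(C)(=O)=O`, which bears C5 and C8. Read off the drawing, C2 becomes attached to C8, the carbon that carries both the methyl group and the sulfonyl group, while N9 becomes attached to C5, the methylene end. C2-C8 and N9-C5 are the two new bonds, C8-C5 drops to a single bond, C2-N1 drops to a single bond, and a five-membered ring closes.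

The forecaster reasoned that C2 should be the nucleophilic end of the dipole and that N9 should be its electrophilic end. It reasoned that C5 should be the electrophilic carbon of the alkene, and that C2 would attach there by preference. The forecaster judged the drawn pairing of C2 with C8 to be the electronically less favoured one, since the nucleophilic carbon would attack the less electrophilic alkene carbon. It concluded that this pairing should raise the barrier. The forecaster expected C2-C8 to be the longer forming bond because it joins two substituted carbons. N9-C5 at the unsubstituted methylene should be the shorter one. Both distances should stay beyond product bond lengths, and both fragments should keep much of their original geometry. The forecaster concluded that the transition state should be early.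

Here the level is ωB97M-V/def2-TZVP//B3LYP-D3(BJ)/def2-SVP in the gas phase, energies are told in electronic energy and a barrier is measured from the separated molecules, save where something else is named. The climb from the two molecules to the saddle point comes out as a 7.3 kcal/mol barrier at ωB97M-V/def2-TZVP//B3LYP-D3(BJ)/def2-SVP in the gas phase, in electronic energy, above the separated molecules. The blind forecast of 16.0 kcal/mol for the barrier in electronic energy above the separated molecules at ωB97M-V/def2-TZVP//B3LYP-D3(BJ)/def2-SVP in the gas phase turned out 8.7 kcal/mol too high. Bending each partner into its saddle-point shape has a cost, and the two costs differ: the electronic distortion energy of partner A at B3LYP-D3(BJ)/def2-SVP in the gas phase, 18.6 kcal/mol, is larger than that of partner B, 10.3 kcal/mol. Against that cost stands an electronic interaction energy of -27.5 kcal/mol between the two distorted partners at the transition state at B3LYP-D3(BJ)/def2-SVP in the gas phase. Among the frontier orbitals of the partners, the gap from the HOMO of partner A to the LUMO of partner B at B3LYP-D3(BJ)/def2-SVP, 4.7 eV, is smaller than the gap from the HOMO of partner B to the LUMO of partner A at B3LYP-D3(BJ)/def2-SVP, 6.5 eV.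

The geometry of the saddle point comes next. The optimised structure has a C2-C8 distance of 2.30 Å at the transition state. The forecast of 2.35 Å for C2-C8 turned out 0.05 Å too long, which counts as a hit. At the methylene end the same structure has an N9-C5 distance of 2.16 Å. The forecast of 2.15 Å for N9-C5 turned out 0.01 Å too short, which counts as a hit. Both distances can be set beside the ring of the product, which has a C2-C8 distance of 1.56 Å at the product end of the path and an N9-C5 distance of 1.49 Å. The whole step comes with a reaction energy of -41.8 kcal/mol at ωB97M-V/def2-TZVP//B3LYP-D3(BJ)/def2-SVP in the gas phase, in electronic energy, between the separate, relaxed molecules of the two sides.

What remains is how far the electrons have moved by the saddle point. Charges are IAO charges and bond orders are Wiberg bond orders in the IAO basis, at B3LYP-D3(BJ)/def2-SVP. Partner A has given up 0.16 e of charge at the transition state, and partner B has taken up 0.16 e of charge at the transition state. The bond orders tell how far each bond has come. The two new bonds show C2-C8 with a bond order of 0.33 at the transition state and N9-C5 with a bond order of 0.36. The bonds already present in the partners show C2-N1 with a bond order of 1.29, C8-C5 with a bond order of 1.53 and N1-N9 with a bond order of 2.26. On the scale from reactants to product, C2-C8 stands at 34% of its change in bond order, and N9-C5 stands at 35% of its change in bond order. The two forming bonds have made 34% of their change in bond order on average. The calculation also gives a synchronicity of 0.98 at the transition state, and along the path the bonds change in one stage. The blind forecast that the transition state would be early holds: the saddle point is early.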